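Bonds to make and break, read off the drawing: `COC[C:2]#[N+:3][N-:1]/[CH:4]=[N:8]/C>>COC[c:2]1[n:8](C)[cH:4][n:1][n:3]1`. As drawn, from left to right, this step is a ring closure of an N-imidoyl nitrile imine to a 4H-1,2,4-triazole. C2-N8 is the bond that has to be made, and no drawn bond has to be broken outright. Reactant and product are isomers, one molecule on each side. The reactant is an open chain with C2 at one end of the reacting stretch and N8 at the other. C2 is the nitrile carbon, joined to N3 by a triple bond. N3 carries a formal plus charge and N1 a formal minus charge. C4 bears one hydrogen and is joined to N8 by a double bond. The methoxymethyl group sits on C2, and the methyl group sits on N8. The product is a neutral five-membered ring, with both formal charges gone. C2-N8 closes that ring. C2-N3 drops to a double bond. C4-N8 drops to a single bond. N1-C4 rises to a double bond. Throughout this class one molecule becomes another; each reaction energy is the difference between the reactant and the product, each at its lowest located minimum: what the product side has, less what the reactant side has; geometries, harmonic frequencies and energies are all computed at B3LYP-D3(BJ)/def2-SVP in the gas phase. The electronic reaction energy of this step, -55.4 kcal/mol, becomes -53.2 kcal/mol with zero-point energy: the correction amounts to +2.2 kcal/mol. Zero-point energy is what vibrations hold even at absolute zero; as many molecules leave as entered, and what changes is how stiff the vibrations are. For the 14,077 computed steps of whatever class in which one molecule becomes another, the largest with 26 non-hydrogen atoms, the corrections centre on a median of 0.0 kcal/mol, with four in five between -0.9 kcal/mol and +1.8 kcal/mol; so a step of no known class is estimated by its electronic reaction energy unchanged, with 1.8 kcal/mol as the margin. Counting this class alone, 33 steps give a median correction of +2.3 kcal/mol, four in five between +2.1 kcal/mol and +2.9 kcal/mol; the step told here stands inside that range. To estimate the reaction energy with zero-point energy of a further step of this class, add 2.3 kcal/mol to its electronic reaction energy and allow 0.6 kcal/mol, as far as that range reaches from the median; it is the correction's spread that the margin measures: how accurate the reaction energy is at this level is another matter. Here the rule by the count of molecules leaves -55.4 kcal/mol as it stands, and the calculation gives -53.2 kcal/mol: a gap of 2.2 kcal/mol, outside that rule's margin of 1.8 kcal/mol. The class's rule yields -55.4 kcal/mol plus 2.3 kcal/mol, that is -53.1 kcal/mol, and leaves 0.1 kcal/mol to the computed -53.2 kcal/mol: inside the class's margin of 0.6 kcal/mol; of the two the class's rule lands nearer. With the geometries unchanged, a better level, ωB97M-V/def2-TZVP, gives this step an electronic reaction energy of -63.8 kcal/mol.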